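Let us put the step on the board: `Fc1ccccc1[C:8]#[N+:3][CH-:5][C:2](C(F)(F)F)=[O:4]>>Fc1ccccc1-[c:8]1[o:4][c:2](C(F)(F)F)[cH:5][n:3]1`. Start at C8: it carries a fluorophenyl ring, with the fluorine on the ring carbon next to the point of attachment, and it is joined to N3. N3 bears the formal positive charge and links on to C5, which bears one hydrogen and the formal negative charge. C5 is bonded to C2, and C2 carries the trifluoromethyl group and the carbonyl oxygen O4. In the drawing C8-N3 is a triple bond, C2-O4 a double bond and C5-C2 a single bond. On the right of the arrow we see a five-membered ring with the fluorophenyl group and the trifluoromethyl group on it. The one new bond is C8-O4.

The step drawn here, read from left to right, is a ring closure of a C-acyl nitrile ylide to an oxazole.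

How high is the saddle point on the way to C8-O4? What happens to that height when we keep the geometries and change the level of theory? What does a continuum solvent do to it? And where does the step end, relative to where it began?

We can quote one saddle point by several numbers, all of them correct. For the number we start from, unless something else is named, an energy here is an electronic energy at ωB97M-V/def2-TZVP on geometries from B3LYP-D3(BJ)/def2-SVP in the gas phase and a barrier is counted from the reactant at its lowest located minimum. The climb to the saddle point comes out as a barrier of 0.8 kcal/mol at ωB97M-V/def2-TZVP//B3LYP-D3(BJ)/def2-SVP in the gas phase, in electronic energy, above the reactant at its lowest located minimum.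

Now we hold the geometries and go through the levels. On the geometries optimised at B3LYP-D3(BJ)/def2-SVP, the saddle point's and those of the minima on both sides, the barrier in electronic energy above the reactant at its lowest located minimum in the gas phase comes to 1.5 kcal/mol at B3LYP-D3(BJ)/def2-SVP, 0.6 kcal/mol at B3LYP-D3(BJ)/6-31G(d), 2.0 kcal/mol at ωB97X-D/def2-TZVP and 0.8 kcal/mol at ωB97M-V/def2-TZVP. We measure each change against the level of the geometries. Take a change of basis set alone: in electronic energy in the gas phase, the change from B3LYP-D3(BJ)/def2-SVP to B3LYP-D3(BJ)/6-31G(d)//B3LYP-D3(BJ)/def2-SVP moves the barrier, counted from the reactant at its lowest located minimum, by 0.9 kcal/mol: the two values count as about the same. Now take a change of functional and basis set together: in electronic energy in the gas phase, the change from B3LYP-D3(BJ)/def2-SVP to ωB97X-D/def2-TZVP//B3LYP-D3(BJ)/def2-SVP moves the barrier, counted from the reactant at its lowest located minimum, by 0.5 kcal/mol: the two values count as about the same.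

The medium comes last: two solvents, each under two continuum models. We begin with the first solvent: at B3LYP-D3(BJ)/def2-SVP, in electronic energy, a conductor-like polarizable continuum model of acetonitrile in place of the gas phase raises the barrier, counted from the reactant at its lowest located minimum, by 2.1 kcal/mol. Its second model gives this: at B3LYP-D3(BJ)/def2-SVP, in electronic energy, the SMD (solvation model based on density) continuum model of acetonitrile in place of the gas phase raises the barrier, counted from the reactant at its lowest located minimum, by 2.2 kcal/mol. We turn to the other solvent: at B3LYP-D3(BJ)/def2-SVP, in electronic energy, a conductor-like polarizable continuum model of toluene in place of the gas phase raises the barrier, counted from the reactant at its lowest located minimum, by 1.1 kcal/mol. Its second model completes the four: at B3LYP-D3(BJ)/def2-SVP, in electronic energy, the SMD (solvation model based on density) continuum model of toluene in place of the gas phase raises the barrier, counted from the reactant at its lowest located minimum, by 1.4 kcal/mol.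

Where does the path end? It ends at the closed ring, `Fc1ccccc1-c1ncc(C(F)(F)F)o1`. The step has a -36.5 kcal/mol reaction energy at B3LYP-D3(BJ)/def2-SVP in the gas phase, in electronic energy, between the minima at the two ends of the path. The ring closure shows a -44.8 kcal/mol reaction energy at ωB97M-V/def2-TZVP//B3LYP-D3(BJ)/def2-SVP in the gas phase, in electronic energy, between the minima at the two ends of the path.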